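`C(NS(=O)(=O)c1c(C)cc(Cl)c(c1)C)[C@H](O)C[N:7]1[C@@H](C)C[C@@H](C1)C.O=C(NC)[CH2:2][Cl:1]`

What does it cost to put N7 on C2 and take Cl1 off it? I begin with the drawing and write the step down: `C(NS(=O)(=O)c1c(C)cc(Cl)c(c1)C)[C@H](O)C[N:7]1[C@@H](C)C[C@@H](C1)C.O=C(NC)[CH2:2][Cl:1]>>CNC(=O)[CH2:2][N@@+:7]1(C[C@@H](O)CNS(=O)(=O)c2cc(C)c(Cl)cc2C)C[C@@H](C)C[C@@H]1C.[Cl-:1]`

The step is a substitution of halide by a tertiary amine.

I read the left side. N7 sits in a five-membered ring. It carries three carbons: two ring carbons and a side chain. That chain holds a hydroxyl group and ends in a sulfonamide on an aromatic ring. One ring neighbour of N7 bears a methyl group. The other ring neighbour is a methylene. In the second molecule, C2 carries Cl1, two hydrogens and the carbonyl carbon of the amide.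

Now the right side. N7 carries four carbons and a formal positive charge. Cl1 stands alone as chloride. I commit to the bond list. N7-C2 forms. C2-Cl1 breaks. Nothing else on the drawing changes.

Four questions are open. How long are these two bonds at the transition state? What angle do the three reacting atoms make there? How far has each bond changed? Which partner gives up charge?

I go to the lengths. The calculation places N7-C2 at 2.10 Å and C2-Cl1 at 2.25 Å at the saddle point. My reference lengths are C2-Cl1 at 1.79 Å at the path's start and N7-C2 at 1.50 Å in the path's last minimum.

Next, the angle. The optimised structure shows N7-C2-Cl1 at 161° at the saddle point.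

Now the bonding itself. For this I note that GFN2-xTB gave charges and Wiberg bond orders. The same structure carries an N7-C2 bond order of 0.32 at the saddle and a C2-Cl1 bond order of 0.54.

I turn to the charge. The substrate has given up charge at the transition state, and the chloroacetamide has taken up charge at the saddle point.

One thing remains: the cost. The origin of coordinates and energies is a neural network potential named OrbMol v2. For the energy I note that the scale is gas-phase free energy (low modes after Grimme, 1 atm and 298 K), from the partners' complex, save where noted. This step carries a 36.1 kcal/mol barrier. The barrier belongs to one initial conformer. The potential approximates ωB97M-V/def2-TZVPD.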